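`COC[C:3](COC)=[C:4]=O.C[C:7]#[CH:6]`

Two methoxymethyl groups sit on C3 and a methyl group sits on C7 in this reaction: `COC[C:3](COC)=[C:4]=O.C[C:7]#[CH:6]>>COC[C:3]1(COC)[C:4](=O)[CH:6]=[C:7]1C`. As drawn, from left to right, this step is a [2+2] cycloaddition of a ketene with an alkyne to a cyclobutenone. The ketene is `COC[C:3](COC)=[C:4]=O`: C3 is double-bonded to C4, C4 is double-bonded to oxygen, and each methoxymethyl group is attached to C3 through its methylene carbon. The alkyne is propyne, `C[C:7]#[CH:6]`, with C6 and C7 joined by a triple bond; C6 is the end carbon and carries one hydrogen. Two bonds form: C3-C7 joins the carbon with the two methoxymethyl groups to the carbon with the methyl group, and C4-C6 joins the central carbon of the ketene to the carbon with the hydrogen. C3-C4 drops to a single bond, and C6-C7 drops from a triple to a double bond. The product, `COC[C:3]1(COC)[C:4](=O)[CH:6]=[C:7]1C`, is a ring of four carbons with C4 as its ketone carbon. The level is B3LYP-D3(BJ)/def2-SVP throughout, and the kind of energy is electronic; the geometries are those optimised in the gas phase, and a solvent model enters by single-point energies on them; as its zero a barrier has the separated molecules. For this step the calculation gives a barrier of 20.4 kcal/mol in the gas phase and of 18.4 kcal/mol in a conductor-like polarizable continuum model of acetonitrile, and the shift is -2.0 kcal/mol. Among the steps counted for the class, 80 in all, a median shift of -1.7 kcal/mol is found, and a span of -3.2 kcal/mol to -0.4 kcal/mol for eight of ten; this step belongs to those counted and lies within that span. Where a further step of this class comes in, take 1.7 kcal/mol off the value in the gas phase, and the result estimates that step's barrier in the conductor-like model of acetonitrile; the margin on that is 1.5 kcal/mol, the span's greatest distance from the median; no error of a continuum model is in that margin, only the spread of the shift; at 1.5 kcal/mol the margin is over half of the median's 1.7 kcal/mol: the rule says which way the barrier shifts rather than how far. For the step at hand, 20.4 kcal/mol less 1.7 kcal/mol gives 18.7 kcal/mol; the calculation in the conductor-like model of acetonitrile gives 18.4 kcal/mol, and that leaves 0.3 kcal/mol, inside the margin; with nothing taken off the gap would be 2.0 kcal/mol.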